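`C[N+:4](=[CH2:2])[CH2-:1].COC(=O)O[CH:5]=[CH2:9]`

The single change sits on C2 of the dipole: the hydrogen member carries hydrogen there, `C[N+:4](=[CH2:2])[CH2-:1]`, and the acetyl member carries an acetyl group, `C/[N+:4]([CH2-:1])=[CH:2]/[C:7](C)=[O:8]`. The partner in both is `COC(=O)O[CH:5]=[CH2:9]`, and the reaction of the hydrogen member is drawn as `C[N+:4](=[CH2:2])[CH2-:1].COC(=O)O[CH:5]=[CH2:9]>>COC(=O)O[C@@H:5]1[CH2:1][N:4](C)[CH2:2][CH2:9]1`. Two bonds form, C2-C9 and C1-C5, a ring of five atoms closes, and the alkene bond C9-C5 drops to a single bond, as does the C2-N4 double bond of the dipole. The acetyl group stands directly on C2, an atom that gains a new bond, while C1 lies across N4 at the other end of the dipole. What does this one group do to the barrier, and what happens to each of the two forming bonds?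

Throughout, the level is ωB97M-V/def2-TZVP//B3LYP-D3(BJ)/def2-SVP in the gas phase, the energies are given in electronic energy and a barrier is counted from the separated molecules, unless something else is named. With acetyl on C2 in place of hydrogen, from the hydrogen member to the acetyl member the barrier in electronic energy above the separated molecules at ωB97M-V/def2-TZVP//B3LYP-D3(BJ)/def2-SVP in the gas phase goes up by 7.7 kcal/mol, from -1.8 kcal/mol to 5.9 kcal/mol.

Both transition states in the calculation are exo, and that of the acetyl member is s-cis at its carbonyl group. The bond to look at straight away is C2-C9, on the carbon that carries the change. In the optimised structures, C2-C9 at the transition state of the hydrogen member, 2.51 Å, is longer than that bond at the transition state of the acetyl member, 2.45 Å. The same question goes to C1-C5 at the other carbon end. Here, C1-C5 at the transition state of the hydrogen member, 2.49 Å, is longer than that bond at the transition state of the acetyl member, 2.23 Å. Inside each member the two new bonds compare as well: C2-C9 at the transition state of the hydrogen member, 2.51 Å, and C1-C5, 2.49 Å, are about the same, and C1-C5 at the transition state of the acetyl member, 2.23 Å, is shorter than C2-C9, 2.45 Å.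

For what comes next, by bond order is meant the Wiberg bond order in the IAO basis, at B3LYP-D3(BJ)/def2-SVP. How far have the two forming bonds come by this point? At the transition state of the hydrogen member, C2-C9 and C1-C5 are about equally far along. Side by side, the mean share of their change in bond order that the two forming bonds have made at the transition state of the hydrogen member, 19%, is smaller than that at the transition state of the acetyl member, 32%. Along the path, the transition state is early in both members. How evenly do the two bonds form? The calculation finds that the synchronicity at the transition state of the acetyl member, 0.86, is smaller than that at the transition state of the hydrogen member, 0.98.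

The step ends in `COC(=O)O[C@H]1CCN(C)C1` for hydrogen and `COC(=O)O[C@H]1C[C@@H](C(C)=O)N(C)C1` for acetyl. Between the two ends of the step, the reaction energy in electronic energy between the separate, relaxed molecules of the two sides at ωB97M-V/def2-TZVP//B3LYP-D3(BJ)/def2-SVP in the gas phase for the hydrogen member, -75.8 kcal/mol, is lower than that for the acetyl member, -58.7 kcal/mol.

Does the C2-C9 distance at the transition state go along with the barrier here?

In this pair the lower barrier in electronic energy above the separated molecules at ωB97M-V/def2-TZVP//B3LYP-D3(BJ)/def2-SVP in the gas phase goes with the longer C2-C9 distance at the transition state.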